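Groups at the reacting atoms, as drawn: `COC(=O)C[C:1]#[N+:6][S-:8].COC(=O)[CH:4]=[CH2:7]>>COC(=O)C[C:1]1=[N:6][S:8][C@@H:4](C(=O)OC)[CH2:7]1`. C1 carries a methylene group, and that methylene carries a methyl ester. C4 carries a methyl ester directly and one hydrogen, and C7 is a bare methylene end with two hydrogens. N6 stands between C1 and S8 and carries nothing else. As drawn, from left to right, this step is a 1,3-dipolar cycloaddition of a nitrile sulfide to an alkene. The left side has two molecules. `COC(=O)C[C:1]#[N+:6][S-:8]` is the nitrile sulfide: C1 is triple-bonded to N6, N6 bears a formal plus charge, and S8, at the end of the chain, bears a formal minus charge. `[CH2:7]=[CH:4]C(=O)OC` is methyl acrylate, an alkene whose double bond is C7-C4. The right side is one molecule, `COC(=O)C[C:1]1=[N:6][S:8][C@@H:4](C(=O)OC)[CH2:7]1`, a five-membered ring with one nitrogen, one sulfur and three carbons, and it has no formal charges. Two bonds form: C1-C7 is new, and S8-C4 is new. No bond breaks outright. C7-C4 drops to a single bond. C1-N6, triple on the left, is drawn double on the right. In the product, C4 is a stereocentre, drawn with one configuration, and holds S8, C7, its hydrogen and the ester group; C1 holds N6, C7 and the methylene that leads to the other ester. The comparison is of electronic energies in the gas phase; a reaction energy is the difference between the separate, relaxed molecules of the two sides; one set of geometries, optimised at B3LYP-D3(BJ)/def2-SVP, serves both levels. This step's reaction energy reads -38.1 kcal/mol at B3LYP/def2-SVP and -47.9 kcal/mol at B3LYP-D3(BJ)/def2-SVP: the reaction energy shifts by -9.8 kcal/mol. Within the class, over 792 counted steps, shifts run from -11.9 kcal/mol to -8.1 kcal/mol in eight cases of ten, with a median of -10.1 kcal/mol; this step is among those counted and lies inside that span. With a further step of this class in hand, take 10.1 kcal/mol off the value at B3LYP/def2-SVP, and the result estimates that step's reaction energy at B3LYP-D3(BJ)/def2-SVP, usually to within 2.0 kcal/mol, as far as that span reaches from the median; what the margin covers is the shift's spread among the counted steps, not the error of either level. Applied to this step, the rule turns -38.1 kcal/mol into -48.2 kcal/mol (less 10.1 kcal/mol); at B3LYP-D3(BJ)/def2-SVP the calculation gives -47.9 kcal/mol, 0.3 kcal/mol away, inside the margin.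

How often such an estimate holds was counted on some computed cases of the class; for further cases it may hold less often.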